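Two bonds have to break in `C[C@H:7]1[CH:9]=[C:2](c2ccc([N+](=O)[O-])cc2)[CH2:8][S:6]1(=O)=O>>C/[CH:7]=[CH:9]\[C:2](c1ccc([N+](=O)[O-])cc1)=[CH2:8].O=[S:6]=O`: C7-S6 and C8-S6. Nothing comes in from outside and no new bond joins atoms that were apart: one molecule falls into two. The starting sulfone `C[C@H:7]1[CH:9]=[C:2](c2ccc([N+](=O)[O-])cc2)[CH2:8][S:6]1(=O)=O` is a five-membered ring. S6 is joined to C7 and to C8, C7 is joined to C9, C9 is joined to C2 by the ring double bond, and C2 closes the ring by its bond to C8. The substituents are easy to place. C7 carries a methyl group and one hydrogen, and it is the one stereocentre in the molecule. C9 carries one hydrogen, C2 carries the para-nitrophenyl ring, and C8 is a methylene with two hydrogens. S6 holds two oxygens and keeps both of them.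

Now push the arrows around the ring. With S6 gone from both carbons, C7-C9 rises to a double bond, C2-C8 rises to a double bond, and C9-C2 drops to a single bond. The ring double bond has been traded for two new ones, one on each side of it. The carbon skeleton comes away as the open-chain diene `[CH2:8]=[C:2](/[CH:9]=[CH:7]\C)c1ccc([N+](=O)[O-])cc1`, and S6 leaves with its oxygens as `O=S=O`. In the diene, C8 is a terminal methylene, C2 still bears the aryl ring, and C7 still bears the methyl group. C7 has stopped being a stereocentre, and the C7-C9 double bond is drawn cis. No bond of the aryl ring or the nitro group changes as drawn.

What does it cost to reach the saddle point between the ring and the two fragments? Energies are electronic, at B3LYP-D3(BJ)/def2-SVP; the barrier is counted from the minimum at the reactant end of the path; each number in a solvent rests on single points at the gas-phase geometries and is set against the gas phase; 0.5 kcal/mol or less counts as about the same. The calculation finds, for the loss of S6 and its two oxygens from the ring, a barrier of 23.9 kcal/mol in the gas phase. With the conductor-like model, acetonitrile raises the barrier by 2.0 kcal/mol; toluene raises it by 1.1 kcal/mol. With SMD, acetonitrile raises the barrier by 2.1 kcal/mol; toluene raises it by 1.0 kcal/mol. For each solvent the two continuum models, the conductor-like one and SMD, give barriers within 0.5 kcal/mol of each other. The charges are IAO charges. The labelled atoms are S6 and the ring carbons C7, C9, C2 and C8: C7-S6 and C8-S6 break, C7-C9 and C2-C8 rise to double bonds, and C9-C2 drops to a single bond. The labelled atoms bear 0.66 e less charge, whatever its sign, at the transition state than at the reactant end of the path. In every 100 steps computed alike whose labelled atoms bear over 0.10 e less charge, signs aside, at the transition state, acetonitrile in the conductor-like model lowers the barrier in 31, raises it in 34 and leaves it about the same in 35: this step belongs to the 34 with the higher barrier; in SMD acetonitrile raises this step's barrier. With the geometries unchanged, a better level, ωB97M-V/def2-TZVP, gives this step a gas-phase barrier of 37.7 kcal/mol.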